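The question: for `[CH2:8]=[CH:3][CH:1]=[O:9].Clc1ccc([CH:4]=[CH2:6])cc1>>Clc1ccc([C@H:4]2[O:9][CH:1]=[CH:3][CH2:8][CH2:6]2)cc1`, what barrier does each level of theory give when the geometries stay fixed, and how far do those values stand from the value at the level of the geometry itself?

Two new bonds have to be made, C8-C6 and O9-C4. C1-O9, C8-C3 and C6-C4 each drop to a single bond, and C3-C1 rises to a double bond. In `[CH2:8]=[CH:3][CH:1]=[O:9]` the chain O9, C1, C3, C8 holds two double bonds, and in `Clc1ccc([CH:4]=[CH2:6])cc1` the chlorophenyl group stands on C4 of the double bond C6-C4. The product `Clc1ccc([C@@H:4]2[CH2:6][CH2:8][CH:3]=[CH:1][O:9]2)cc1` holds a six-membered ring of O9, C1, C3, C8, C6 and C4. The step drawn here, read from left to right, is a hetero-Diels-Alder reaction of a heterodiene with an alkene. At the saddle point the reacting atoms form a ring of six atoms, and its shape is exo. The saddle point and the minima on both sides were optimised at B3LYP-D3(BJ)/def2-SVP, and each other level is a single point on those geometries.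

How high is the barrier at the level of the geometry? What does each single point give? How far does each one stand from the starting value? Unless the sentence names something else, read every energy as electronic energy at B3LYP-D3(BJ)/def2-SVP in the gas phase and every barrier as measured from the separated molecules. The calculation gives a 13.9 kcal/mol barrier above the separated molecules, in electronic energy at B3LYP-D3(BJ)/def2-SVP in the gas phase.

With the dispersion term left out, the energies on the same geometries yield a 20.9 kcal/mol barrier above the separated molecules, in electronic energy at B3LYP/def2-SVP//B3LYP-D3(BJ)/def2-SVP in the gas phase. With that term kept and another basis set, the result is a 13.7 kcal/mol barrier above the separated molecules, in electronic energy at B3LYP-D3(BJ)/6-31G(d)//B3LYP-D3(BJ)/def2-SVP in the gas phase. A change to a different functional and a triple-zeta basis set brings a 14.9 kcal/mol barrier above the separated molecules, in electronic energy at PBE0-D3(BJ)/def2-TZVP//B3LYP-D3(BJ)/def2-SVP in the gas phase. Two single points remain, which share one functional and differ in basis set. The one comes to a 20.8 kcal/mol barrier above the separated molecules, in electronic energy at ωB97X-D/6-311+G(d,p)//B3LYP-D3(BJ)/def2-SVP in the gas phase. The other stands at a 22.1 kcal/mol barrier above the separated molecules, in electronic energy at ωB97X-D/def2-TZVP//B3LYP-D3(BJ)/def2-SVP in the gas phase.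

Now the reaction energies, in the same order. The starting value is a reaction energy that comes to -30.3 kcal/mol between the separate, relaxed molecules of the two sides, in electronic energy at B3LYP-D3(BJ)/def2-SVP in the gas phase. Next comes a reaction energy that comes to -24.2 kcal/mol between the separate, relaxed molecules of the two sides, in electronic energy at B3LYP/def2-SVP//B3LYP-D3(BJ)/def2-SVP in the gas phase. The third entry is a reaction energy that comes to -29.6 kcal/mol between the separate, relaxed molecules of the two sides, in electronic energy at B3LYP-D3(BJ)/6-31G(d)//B3LYP-D3(BJ)/def2-SVP in the gas phase. The fourth is a reaction energy that comes to -33.8 kcal/mol between the separate, relaxed molecules of the two sides, in electronic energy at PBE0-D3(BJ)/def2-TZVP//B3LYP-D3(BJ)/def2-SVP in the gas phase. The pair that shares one functional has a reaction energy that comes to -30.0 kcal/mol between the separate, relaxed molecules of the two sides, in electronic energy at ωB97X-D/6-311+G(d,p)//B3LYP-D3(BJ)/def2-SVP in the gas phase, and then a reaction energy that comes to -29.5 kcal/mol between the separate, relaxed molecules of the two sides, in electronic energy at ωB97X-D/def2-TZVP//B3LYP-D3(BJ)/def2-SVP in the gas phase.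

What separates the barriers from the starting value? Take the dispersion term on its own: at B3LYP-D3(BJ)/def2-SVP, in electronic energy, the D3(BJ) dispersion term lowers the barrier, counted from the separated molecules, by 7.0 kcal/mol. For the other basis set with that term kept, in electronic energy in the gas phase, the change from B3LYP-D3(BJ)/def2-SVP to B3LYP-D3(BJ)/6-31G(d)//B3LYP-D3(BJ)/def2-SVP moves the barrier, counted from the separated molecules, by 0.2 kcal/mol: the two values count as about the same. Among the remaining single points, in electronic energy in the gas phase, the change from B3LYP-D3(BJ)/def2-SVP to ωB97X-D/6-311+G(d,p)//B3LYP-D3(BJ)/def2-SVP raises the barrier, counted from the separated molecules, by 6.9 kcal/mol. And for the triple-zeta basis set, in electronic energy in the gas phase, the change from B3LYP-D3(BJ)/def2-SVP to ωB97X-D/def2-TZVP//B3LYP-D3(BJ)/def2-SVP raises the barrier, counted from the separated molecules, by 8.2 kcal/mol.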